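`Cl/[CH:6]=[CH:1]/[CH:3]=[O:2].CO[C:4](C)=[CH2:9]`

Start with what sits on the reacting atoms. C3 is an aldehyde carbon with O2 on it, C1 stands between C3 and C6, and C6 carries the chlorine. On the other partner C4 carries a methoxy group and a methyl group, and C9 is a plain methylene end. The step as drawn is `Cl/[CH:6]=[CH:1]/[CH:3]=[O:2].CO[C:4](C)=[CH2:9]>>CO[C@:4]1(C)[O:2][CH:3]=[CH:1][C@H:6](Cl)[CH2:9]1`.

As drawn, from left to right, this step is a hetero-Diels-Alder reaction of a heterodiene with an alkene.

C6-C9 forms and O2-C4 forms, which closes a ring of six atoms in the product. C1-C3 rises to a double bond, while C6-C1, C3-O2 and C9-C4 each drop to a single bond.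

From the structures alone, what should the energies look like? The forecaster reasoned that the aldehyde and the chlorine would pull density out of C6 and that the methoxy oxygen would push density onto C9. A match like that should give a low barrier. For the overall energy, the forecaster argued that two pi bonds would be traded for two sigma bonds, one of them a strong carbon-oxygen bond. The lost conjugation of the enal should offset some of this, and the forecaster still expected a solid downhill value.

Convention for these notes: unless something else is named, barriers are counted from the separated molecules and given in electronic energy, in the gas phase, at ωB97M-V/def2-TZVP//B3LYP-D3(BJ)/def2-SVP.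

For the saddle point the calculation finds a barrier that comes to 18.4 kcal/mol above the separated molecules, in electronic energy at ωB97M-V/def2-TZVP//B3LYP-D3(BJ)/def2-SVP in the gas phase. The blind forecast of 12.0 kcal/mol for the barrier in electronic energy above the separated molecules at ωB97M-V/def2-TZVP//B3LYP-D3(BJ)/def2-SVP in the gas phase was 6.4 kcal/mol too low.

Now I go through the kinds of energy, one at a time. Zero-point energy comes in first, with a barrier that comes to 20.1 kcal/mol above the separated molecules, in electronic energy with zero-point energy at ωB97M-V/def2-TZVP//B3LYP-D3(BJ)/def2-SVP in the gas phase. Enthalpy then gives a barrier that comes to 19.3 kcal/mol above the separated molecules, in enthalpy at ωB97M-V/def2-TZVP//B3LYP-D3(BJ)/def2-SVP in the gas phase. Free energy with harmonic modes brings a barrier that comes to 33.2 kcal/mol above the separated molecules, in free energy (harmonic, 1 atm) at ωB97M-V/def2-TZVP//B3LYP-D3(BJ)/def2-SVP in the gas phase. Treating the low modes after Grimme leaves a barrier that comes to 33.6 kcal/mol above the separated molecules, in free energy (low modes after Grimme, 1 atm) at ωB97M-V/def2-TZVP//B3LYP-D3(BJ)/def2-SVP in the gas phase. Reminder to self: for a dissolved species, the standard state of a free energy is the reference concentration at which each species is counted. Changing the standard state gives a barrier that comes to 31.7 kcal/mol above the separated molecules, in free energy (low modes after Grimme, 1 M) at ωB97M-V/def2-TZVP//B3LYP-D3(BJ)/def2-SVP in the gas phase.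

Next question: where does the count start? The two partners also form a complex at the reactant end of the path, and that minimum gives a barrier that comes to 18.3 kcal/mol above the complex of the two partners, in electronic energy at ωB97M-V/def2-TZVP//B3LYP-D3(BJ)/def2-SVP in the gas phase. Counted in free energy from there, the figure is a barrier that comes to 20.9 kcal/mol above the complex of the two partners, in free energy (low modes after Grimme, 1 atm) at ωB97M-V/def2-TZVP//B3LYP-D3(BJ)/def2-SVP in the gas phase. Counted from the complex of the two partners the barrier in electronic energy at B3LYP-D3(BJ)/def2-SVP in the gas phase is 3.3 kcal/mol higher than counted from the separated molecules. The depth of the complex is no sharp number here: in a double-zeta basis close partners borrow each other's basis functions, and that lowers both the complex and the transition state by a few kcal/mol against the separated molecules.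

Last, where the step leads. The step has a -33.3 kcal/mol reaction energy between the separate, relaxed molecules of the two sides, in electronic energy at ωB97M-V/def2-TZVP//B3LYP-D3(BJ)/def2-SVP in the gas phase. The blind forecast of -24.0 kcal/mol for the reaction energy in electronic energy between the separate, relaxed molecules of the two sides at ωB97M-V/def2-TZVP//B3LYP-D3(BJ)/def2-SVP in the gas phase was 9.3 kcal/mol too high. The path has a -32.7 kcal/mol reaction energy between the minima at the two ends of the path, in electronic energy at ωB97M-V/def2-TZVP//B3LYP-D3(BJ)/def2-SVP in the gas phase. Its two ends also show a -28.5 kcal/mol reaction energy between the minima at the two ends of the path, in electronic energy at B3LYP-D3(BJ)/def2-SVP in the gas phase.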